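Look at the groups on this chain: `CCC(=O)[C:5](/[CH:1]=[CH:9]\[CH:8]=[CH2:6])=[CH2:2]>>CCC(=O)[C:5]1=[CH:1][CH:9]=[CH:8][CH2:6][CH2:2]1`. What sits on the reacting atoms? On C5 you find a ketone carbonyl, and the other side of that ketone carries an ethyl group. The rest is plain: C2 and C6 are methylene ends, and C1, C9 and C8 each carry one hydrogen. So C5 is the one chain atom with a substituent, and the ketone has C2 and C1 as its neighbours along the chain.

Now read the bonds. How many carbon-carbon double bonds does the reactant have? Three: C5-C2, C9-C1 and C6-C8, with the single bonds C1-C5 and C8-C9 between them. That gives you an unbroken run of six carbons, C2, C5, C1, C9, C8 and C6, alternating double and single. The middle link is drawn cis, with C5 and C8 on the same side of C9-C1.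

Now turn to the product, `CCC(=O)[C:5]1=[CH:1][CH:9]=[CH:8][CH2:6][CH2:2]1`. Count around it and you get a six-membered carbon ring. What has to change to get there? Read the labels and you see that the two methylene ends are joined: C6-C2 forms, and it is the one new bond of the step. Nothing breaks outright. The rest is a reshuffling along the run. C5-C2 drops to a single bond, C9-C1 drops to a single bond, and C6-C8 drops to a single bond, while C1-C5 rises to a double bond and C8-C9 rises to a double bond. So three double bonds in the chain become two in the ring, plus one new single bond. You call a closure of this kind, at the two ends of a conjugated triene, an electrocyclic ring closure. The ketone stays as drawn on both sides, now on a ring carbon, C5.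

How high is the barrier to this closure?

Energies are electronic, at B3LYP-D3(BJ)/def2-SVP; the barrier is counted from the minimum at the reactant end of the path; each number in a solvent rests on single points at the gas-phase geometries and is set against the gas phase; 0.5 kcal/mol or less counts as about the same. For the ring closure the calculation finds a barrier of 17.1 kcal/mol in the gas phase. The conductor-like model lowers the barrier by 0.6 kcal/mol in acetonitrile and lowers it by 0.3 kcal/mol in toluene: the second counts as about the same as in the gas phase. SMD lowers the barrier by 1.0 kcal/mol in acetonitrile and lowers it by 0.8 kcal/mol in toluene. For each solvent the two continuum models, the conductor-like one and SMD, give barriers within 0.5 kcal/mol of each other. The charges are IAO charges. The labelled atoms are the six carbons of the run as drawn, C2, C5, C1, C9, C8 and C6, and at them C6-C2 forms, C8-C9 rises to a double bond, C1-C5 rises to a double bond, C6-C8 drops to a single bond, C9-C1 drops to a single bond and C5-C2 drops to a single bond. At the transition state the labelled atoms bear about as much charge, signs aside, as at the reactant end of the path. Take 100 steps computed alike whose labelled atoms bear about as much charge, signs aside, at the transition state: acetonitrile in the conductor-like model lowers the barrier in 51 of them, leaves it about the same in 33 and raises it in 16; this step is among the 51 with the lower barrier; in SMD acetonitrile lowers this step's barrier.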